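In `COC[N:2]=[N+:6]=[N-:1].Fc1ccccc1[C:7]#[CH:4]>>COC[n:2]1[n:6][n:1][c:7](-c2ccccc2F)[cH:4]1`, two bonds have to be made, N2-C4 and N1-C7, and none is drawn as broken. The step drawn here, read from left to right, is a 1,3-dipolar cycloaddition of an azide to an alkyne. The azide `COC[N:2]=[N+:6]=[N-:1]` is a chain of three nitrogen atoms in the sequence N2, N6, N1, joined by double bonds in the drawing. N2 is the substituted end of that chain: it bears a methoxymethyl group, whose methylene carbon links N2 to the oxygen of the methoxy unit. N6, in the middle, carries a formal positive charge. N1, at the open end, carries a formal negative charge and has no substituent. The alkyne `[CH:4]#[C:7]c1ccccc1F` has its triple bond between C4 and C7. C4 is the terminal carbon and bears a hydrogen. C7 bears a benzene ring with a fluorine on the ring carbon adjacent to the one attached to C7. The new bonds pair the substituted azide end N2 with the hydrogen-bearing carbon C4, and the open azide end N1 with the aryl-bearing carbon C7. The product `COC[n:2]1[cH:4][c:7](-c2ccccc2F)[n:1][n:6]1` is a triazole, a five-membered ring of N2, N6, N1, C7 and C4, drawn with no formal charges. C4-C7, a triple bond in the alkyne, is a ring bond of the triazole. C4 and its hydrogen stand in the ring between N2, with the methoxymethyl group, and C7, with the fluorophenyl group. The zero of every barrier is the separated molecules; nothing was optimised in a solvent model: the gas-phase geometries are kept, and the energy in such a model is computed on them as they are; every barrier here is an electronic energy at B3LYP-D3(BJ)/def2-SVP. For this step a barrier of 15.3 kcal/mol in a conductor-like polarizable continuum model of acetonitrile stands beside one of 13.9 kcal/mol in the SMD (solvation model based on density) continuum model of acetonitrile: a change of -1.4 kcal/mol. Looking at all 465 counted steps of this class, a median shift of -1.1 kcal/mol is found, and a span of -1.3 kcal/mol to -0.8 kcal/mol for eight of ten; this step belongs to those counted and lies below that span. Where a further step of this class comes in, the class's rule gives that step's barrier in the SMD model of acetonitrile as the one in the conductor-like model of acetonitrile less 1.1 kcal/mol, in most cases within 0.3 kcal/mol, the span's greatest distance from the median; the margin speaks of the shift alone and leaves open whether either model is right. For the step at hand, 15.3 kcal/mol less 1.1 kcal/mol gives 14.2 kcal/mol; the barrier computed in the SMD model of acetonitrile is 13.9 kcal/mol, so that 0.3 kcal/mol lies between the two, inside the margin; had nothing been taken off, 1.4 kcal/mol would lie between the two; the margin goes by the span's longer side, so a step past the end that lies nearer the median may still be inside it.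

How often such an estimate holds was counted on some computed cases of the class; for further cases it may hold less often.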